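In `O=[C:2]=[CH:4]Br.C1CO[CH:5]=[CH:1]C1>>O=[C:2]1[C@@H:4](Br)[C@@H:1]2CCCO[C@H:5]12`, C4 carries a bromine atom and a hydrogen atom, and its neighbour C2 carries the ketene oxygen atom; C5 is bonded to a ring oxygen atom and a hydrogen atom, and its neighbour C1 is bonded to a ring methylene group and a hydrogen atom. As drawn, from left to right, this step is a [2+2] cycloaddition of a ketene with an alkene to a cyclobutanone. The ketene, `O=[C:2]=[CH:4]Br`, is bromoketene, in which C2 is doubly bonded both to its oxygen atom and to C4. The alkene, `[CH:1]1=[CH:5]OCCC1`, is a dihydropyran, a cyclic enol ether, with C5 and C1 joined by the double bond. Its ring has six members: five carbon atoms and one oxygen atom. The product, `O=[C:2]1[C@@H:4](Br)[C@@H:1]2CCCO[C@H:5]12`, is a bicyclic ketone. On the product side, C4-C1 and C2-C5 are new bonds. C4-C2 drops to a single bond, and C5-C1 drops to a single bond. The product has a four-membered carbocycle that shares one bond with a six-membered ring containing oxygen. The shared bond is C5-C1. In the product, C5 bears the ring oxygen atom and is attached to the ketone carbon C2, while C1 is attached to the bromine-bearing C4. A configuration is drawn at each of C4, C1 and C5. The geometries come from B3LYP-D3(BJ)/def2-SVP and stay the same at both levels; the energies are electronic, in the gas phase; a reaction energy is the difference between the separate, relaxed molecules of the two sides. The reaction energy of this step is -24.6 kcal/mol at M06-2X/def2-TZVP, -27.4 kcal/mol at ωB97M-V/def2-TZVP: the reaction energy shifts by -2.8 kcal/mol. Among the 85 steps counted for this class, shifts run from -3.6 kcal/mol to -2.5 kcal/mol in eight cases of ten, with a median of -2.9 kcal/mol; this step, one of those counted, lies inside that span. Given a further step of the class, the class's rule gives its reaction energy at ωB97M-V/def2-TZVP as the one at M06-2X/def2-TZVP less 2.9 kcal/mol, give or take 0.7 kcal/mol, that span's farthest reach from its median; the margin is on the shift between the two levels alone, not on how accurate either level is. Applied to this step, the rule turns -24.6 kcal/mol into -27.5 kcal/mol (less 2.9 kcal/mol), where ωB97M-V/def2-TZVP gives -27.4 kcal/mol; the difference, 0.1 kcal/mol, is inside the margin.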